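Look at what sits on the reacting atoms in this step: `C[C:5](C)([CH2:6]C1OCCO1)[N+:9](=[O:1])[O-:8]>>C[C:5](C)=[CH:6]C1OCCO1.[N:9](=[O:1])[OH:8]`. As drawn, from left to right, this step is a five-centre loss of nitrous acid from a nitroalkane. What do you have on the left? A single molecule. C5 bears two methyl groups and the nitro group, and its fourth bond goes to C6. The nitrogen of that group is N9, with a formal positive charge; O1 is double-bonded to it, and O8 is single-bonded and carries the formal negative charge. C6 is a methylene carbon: it has H6, a second hydrogen, and a bond to a ring carbon. What is that ring? It has five members, three carbons and two oxygens, and the carbon between the two oxygens is the one attached to the chain. Which bonds are gone on the product side? C5-N9 breaks and H6-C6 breaks. Which bond is new? H6-O8 forms. And C6-C5 rises to a double bond. What stands on the right, then? Two neutral molecules. One is an alkene, `C[C:5](C)=[CH:6]C1OCCO1`, where C6 has one hydrogen and the ring. The other is nitrous acid, `[O:1]=[N:9][OH:8]`, in which N9 has a double bond to O1 and a single bond to O8, and O8 bears the former H6.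

One set of geometries, optimised at B3LYP-D3(BJ)/def2-SVP, serves both levels; the comparison is of electronic energies in the gas phase; reaction energies are differences between the separate, relaxed molecules of the two sides. The reaction energy of this step is 30.0 kcal/mol at B3LYP-D3(BJ)/def2-SVP, 24.1 kcal/mol at ωB97M-V/def2-TZVP: the reaction energy shifts by -5.9 kcal/mol. In this class, with 94 steps counted, the shift has its median at -5.3 kcal/mol; -6.1 kcal/mol to -4.4 kcal/mol holds eight of ten; this step is among those counted and lies inside that span. Given a further step of the class, the reaction energy at ωB97M-V/def2-TZVP is estimated as the one at B3LYP-D3(BJ)/def2-SVP less 5.3 kcal/mol, allowing 0.9 kcal/mol (how far that span reaches from its median); such a margin covers the move from one level to the other and says nothing of the error left at the second. Worked on this step, 30.0 kcal/mol less 5.3 kcal/mol makes 24.7 kcal/mol; at ωB97M-V/def2-TZVP the calculation gives 24.1 kcal/mol, 0.6 kcal/mol away, inside the margin; if the 5.3 kcal/mol is left out, the gap comes to 5.9 kcal/mol.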